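Question: for the step `C[C:3](O)=[O:1].C/[CH:5]=[CH:2]/[OH:6]>>C[C:3](O)([OH:1])[C:2](=[O:6])[CH2:5]C`, say which bonds change, describe the saddle point, and give the barrier and the energies of the two sides.

Read the structures as drawn. The one reactant, `C[C:3](O)=[O:1]`, is a carboxylic acid: C3 carries a methyl group, a hydroxyl group and the doubly bonded oxygen O1. The other reactant, `C/[CH:5]=[CH:2]/[OH:6]`, is an enol: C2 carries the hydrogen H2 and the hydroxyl oxygen O6, which holds H6, and C2 is doubly bonded to C5, which carries a methyl group and a hydrogen of its own. The product, `C[C:3](O)([OH:1])[C:2](=[O:6])[CH2:5]C`, is a single molecule in which C3 bears two hydroxyl groups and is bonded to the ketone carbon C2.

Comparing the two sides gives the list of changes. C3-C2 forms, joining the two reactants. O1-H6 forms and O6-H6 breaks, so H6 changes from one oxygen to the other. C5-H2 forms and C2-H2 breaks, so H2 changes from one carbon to its neighbour. In the drawn structures C2-O6 rises to a double bond, C5-C2 drops to a single bond, and C3-O1 drops to a single bond. Three bonds form and two break in one step. That leaves these questions: how are the two hydrogens placed at the saddle point, and how far has each changing bond come there?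

On geometry, the calculation gives lengths of 1.80 Å for C5-H2 and 1.80 Å for C3-C2 and 1.03 Å for O1-H6 and 1.16 Å for C2-H2 and 1.53 Å for O6-H6 at the transition state.

For the extent of change a definition is needed: by bond order is meant the Wiberg bond order in the IAO basis, by charge the IAO charge, at B3LYP-D3(BJ)/def2-SVP on the data set's geometries. For the hydrogen between the oxygens, the calculation finds that O1-H6 has made 82% of its change in bond order at the transition state, and O6-H6 has made 82% of its change in bond order. For the hydrogen between the carbons it finds that C5-H2 has made 20% of its change in bond order, and C2-H2 has made 27% of its change in bond order. How do the two hydrogen shifts compare? O1-H6 is further along than C5-H2 at the transition state, and O6-H6 is further along than C2-H2 at the transition state. For the bond between the two reactants, C3-C2 has made 68% of its change in bond order at the transition state, and at the transition state, C5-H2 is less advanced than C3-C2. Does the saddle point look like one side or the other? Overall, the several forming and breaking bonds have made 56% of their change in bond order on average at the transition state, and the saddle point is central.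

Which atoms carry charge there? The calculation gives a charge of 0.42 e on C3 at the transition state, a charge of -0.53 e on O1 and a charge of -0.58 e on O6.

Now the energies, with their convention: energies are given in electronic energy at B3LYP-D3/TZVP in the gas phase, unless something else is named, and a barrier is counted from the separate reactants, each as the data set optimised it on its own. Bond orders and charges are ours, at B3LYP-D3(BJ)/def2-SVP on the geometries of the RGD1 data set; the energies are that set's own, at B3LYP-D3/TZVP; the set assigned the saddle point to this reaction with a trained classifier, and it reports no path followed from it at a DFT level. How high is the barrier? The calculation gives a 59.9 kcal/mol barrier in electronic energy at B3LYP-D3/TZVP in the gas phase (above the separate reactants, each as the data set optimised it on its own). For the two sides it gives a reaction energy of -16.1 kcal/mol in electronic energy at B3LYP-D3/TZVP in the gas phase (between the molecules of the two sides, each as the data set optimised it on its own). For the way back it gives a reverse barrier in electronic energy at B3LYP-D3/TZVP in the gas phase (above the product as the data set optimised it on its own) that comes to 75.9 kcal/mol.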